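`Fc1ccc(-c2ccc[n:6]c2)cc1.C[C:5](=[O:4])[O:3][OH:7]`

N6-O7 and H7-O4 have to be made, O7-H7 and O7-O3 have to be broken, in this reaction: `Fc1ccc(-c2ccc[n:6]c2)cc1.C[C:5](=[O:4])[O:3][OH:7]>>Fc1ccc(-c2ccc[n+:6]([O-:7])c2)cc1.C[C:5]([OH:4])=[O:3]`.

As drawn, from left to right, this step is an oxidation of a pyridine at nitrogen to its N-oxide by a peracid.

The substrate `Fc1ccc(-c2ccc[n:6]c2)cc1` is a six-membered pyridine ring with N6 as its one nitrogen. A phenyl group carrying fluorine at its para position stands on a ring carbon, and a single ring carbon lies between that carbon and N6. Both ring neighbours of N6 carry one hydrogen each and no other group. N6 is drawn neutral, with its two ring bonds and nothing else attached.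

The peracid `C[C:5](=[O:4])[O:3][OH:7]` has a methyl group on C5. C5 is double-bonded to O4 and single-bonded to O3, O3 is joined to O7, and O7 ends the chain with H7 on it.

O7 passes from O3 to N6, which gives the new N6-O7 bond. H7 passes from O7 to O4, an oxygen of the same peracid molecule. At C5 the drawing changes as well: C5-O4 drops to a single bond and O3-C5 rises to a double bond.

The product `[O-:7][n+:6]1cccc(-c2ccc(F)cc2)c1` has O7 bound to N6 alone, with a formal plus charge on N6 and a formal minus charge on O7. The other product, `CC(=O)O`, is acetic acid, and it is neutral as drawn.

Nothing was optimised in a solvent model: the gas-phase geometries are kept, and the energy in such a model is computed on them as they are; one level serves throughout, B3LYP-D3(BJ)/def2-SVP, and the energies are electronic; a barrier is counted from the separated molecules.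

This step's barrier is 7.8 kcal/mol in a conductor-like polarizable continuum model of acetonitrile and 9.1 kcal/mol in the SMD (solvation model based on density) continuum model of acetonitrile, and the shift is +1.3 kcal/mol.

Looking at all 55 counted steps of this class, the shift of the barrier has +1.4 kcal/mol as its median and +0.9 kcal/mol to +1.7 kcal/mol as the span of eight in ten; this step is one of the counted; it lies within that span.

As for a further step of this class, its barrier in the conductor-like model of acetonitrile plus 1.4 kcal/mol stands for the one in the SMD model of acetonitrile; the margin that goes with the estimate is 0.5 kcal/mol (so far does the span reach from its median); the margin is on the shift alone, not on how true either model is.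

For the step at hand, 7.8 kcal/mol plus 1.4 kcal/mol gives 9.2 kcal/mol; the barrier computed in the SMD model of acetonitrile is 9.1 kcal/mol, a distance of 0.1 kcal/mol, inside the margin; had nothing been added, 1.3 kcal/mol would lie between the two.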